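`COC(=O)[C:3](=[CH2:9])[CH2:2][N+:1](C)(C)[O-:6]`

C9-O6 has to be made and C2-N1 has to be broken in `COC(=O)[C:3](=[CH2:9])[CH2:2][N+:1](C)(C)[O-:6]>>COC(=O)[C:3]([CH2:9][O:6][N:1](C)C)=[CH2:2]`. The step drawn here, read from left to right, is a [2,3]-Meisenheimer rearrangement of an allylic amine oxide. On the left stands one overall neutral molecule with two formal charges: N1 carries the plus and O6 the minus. N1 has four partners: O6, two methyl groups and the methylene carbon C2. C2 is bonded to C3, and C3 has a double bond to the methylene end C9. C3 has no hydrogen, and its third partner is the carbonyl carbon of the methyl ester group. C2 and C9 each carry two hydrogens in this reactant and no further group. On the right stands an isomer with no formal charges. N1 is now neutral, with three single bonds: to O6 and to the two methyl groups. O6 is neutral too, with two single bonds, to N1 and to the new partner C9. C9 is now a methylene carbon between O6 and C3, and C9-C3 drops to a single bond. C3-C2 rises to a double bond, and C2 is the methylene end of the product. The geometries come from B3LYP-D3(BJ)/def2-SVP and stay the same at both levels; reaction energies are differences between the reactant and the product, each at its lowest located minimum; electronic energies in the gas phase are used throughout. This step's reaction energy is -13.7 kcal/mol at B3LYP-D3(BJ)/def2-SVP and -10.0 kcal/mol at B3LYP-D3(BJ)/def2-TZVP: the reaction energy shifts by +3.7 kcal/mol. Within the class, over 91 counted steps, the median shift is +3.5 kcal/mol and eight of ten fall between +2.6 kcal/mol and +4.5 kcal/mol; not among those counted, this step lies inside that span. With a further step of this class in hand, the class's rule gives that step's reaction energy at B3LYP-D3(BJ)/def2-TZVP as the one at B3LYP-D3(BJ)/def2-SVP plus 3.5 kcal/mol; 1.0 kcal/mol is the margin (how far that span reaches from its median); the margin tells how well the one level can stand in for the other in this class, not how accurate either is. Worked on this step, -13.7 kcal/mol plus 3.5 kcal/mol makes -10.2 kcal/mol; the calculation at B3LYP-D3(BJ)/def2-TZVP has -10.0 kcal/mol; the difference, 0.2 kcal/mol, is inside the margin; without the median shift the two values lie 3.7 kcal/mol apart.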